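Let us start with what the forecaster could see, and what not. It had the two drawings, `[H]/N=[C:6]1\[N-:8][CH2:5][N@H+:3]1N` going to `[H]/N=C(\N=C)NN`, the bonds that change, and the question. It had no energy, no length and no bond order from any calculation.

What do the drawings themselves say? The reactant is a ring of four atoms: C6, N8, C5 and N3. N8 carries a formal negative charge. N3 carries a formal positive charge, a hydrogen and an amino group. Outside the ring, C6 holds an imino group. In the product the ring is open: N3-C5 breaks, C5-N8 rises to a double bond, and no formal charge is left on the drawing. N3 stays attached to C6.

Now the reasoning. The forecaster reasoned that the lone pair on N8 would push toward C5 while N3 leaves as a neutral amine nitrogen. It thought that the pushing end and the leaving end were already built into the same ring with the right charges. Opening the small ring was expected to release energy, and the cancelling of the two charges was expected to pull the energy down steeply along the path. The forecaster concluded that the barrier should be low. It also reasoned that the breaking bond would need only some stretching before the electron flow from N8 takes over, so the transition state should come early, with the ring still recognisably closed.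

We turn to the calculation, and we begin with geometry. The reacting atoms form a ring of four atoms at the saddle point, which carries a single imaginary frequency of 460i cm-1. The optimised structures have N3-C5 at 1.53 Å at the reactant end of the path and then N3-C5 at 1.87 Å at the transition state. For that stretched bond, the forecast of 1.92 Å for N3-C5 was 0.05 Å too long, which counts as a hit.

How far have the bonds come at that point? A word on definitions: the bond orders are of Wiberg's kind, in the IAO basis and the charges are IAO charges, at B3LYP-D3(BJ)/def2-SVP. The saddle point shows N3-C5 with a bond order of 0.58 at the transition state and C5-N8 with a bond order of 1.32. Around C6 we find N3-C6 with a bond order of 0.85 and C6-N8 with a bond order of 1.29. Measured along its own change, N3-C5 stands at 36% of its change in bond order. As to where the saddle point lies on the path, the blind forecast that the transition state would be early holds: the saddle point is early. We also note that the path has a single stage.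

Now the energies, and their convention: unless something else is named, an energy here is an electronic energy at M06-2X/def2-TZVP on geometries from B3LYP-D3(BJ)/def2-SVP in the gas phase, and a barrier is counted from the minimum at the reactant end of the path. From end to end the calculation gives a reaction energy of -34.7 kcal/mol in electronic energy between the minima at the two ends of the path at M06-2X/def2-TZVP//B3LYP-D3(BJ)/def2-SVP in the gas phase. What remains is the height of the climb. On the geometry level itself we get a barrier in electronic energy above the minimum at the reactant end of the path at B3LYP-D3(BJ)/def2-SVP in the gas phase that comes to 8.6 kcal/mol. A second functional yields a barrier in electronic energy above the minimum at the reactant end of the path at ωB97M-V/def2-TZVP//B3LYP-D3(BJ)/def2-SVP in the gas phase that comes to 11.7 kcal/mol. The third value on the board is a barrier in electronic energy above the minimum at the reactant end of the path at M06-2X/def2-TZVP//B3LYP-D3(BJ)/def2-SVP in the gas phase that comes to 12.6 kcal/mol. The blind forecast of 7.0 kcal/mol for the barrier in electronic energy above the minimum at the reactant end of the path at M06-2X/def2-TZVP//B3LYP-D3(BJ)/def2-SVP in the gas phase was 5.6 kcal/mol too low.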